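In `[H]/N=[C:9](\C)[C:8](=[O:1])[C:6](=C)C>>[O+:1]#[C-:8].[H]/N=[C:9](\C)[C:6](=C)C` the reactant is one open-chain ketone, and its carbonyl carbon C8 has three neighbours: the oxygen O1, the carbon C9 and the carbon C6. C9 is an imine carbon: it carries a methyl group and a double bond to a nitrogen that bears one hydrogen. C6 carries a methyl group and a double bond to a methylene end. What changes in this step is this: a carbon-carbon bond forms, two carbon-carbon bonds break and a carbon-oxygen double bond becomes a triple bond; the class of this step holds steps that start from one molecule, taken from two public data sets and computed anew, that share one pattern of such changes with it. The sorting looks at the changing bonds and at which of them share an atom, at nothing beyond in the molecule; the members hold up to 10 non-hydrogen atoms. C8-C9 breaks and C8-C6 breaks in the same step, and the two atoms C8 and O1 end up as a separate diatomic molecule, carbon monoxide. In that molecule C8-O1 is drawn as a triple bond, with a formal negative charge on C8 and a formal positive charge on O1; in the ketone it is drawn as a double bond. C9-C6 forms in the same step, joining two carbons that in the reactant share C8 as a neighbour. At the transition state, three of the four labelled atoms, C6, C8 and C9, form a ring, and O1 lies outside it. The organic product is one open-chain molecule in which the imine carbon C9 and the alkene carbon C6 are directly bonded, so the carbon-nitrogen double bond and the carbon-carbon double bond to the methylene end now stand on neighbouring atoms. Both barriers count from the minimum at the reactant end of the path, at B3LYP-D3(BJ)/def2-SVP, with geometries and harmonic frequencies of that level, as an ideal gas at 298.15 K and 1 atm; in this class one molecule passes through the saddle point. To the electronic barrier are added the changes in zero-point energy and thermal enthalpy and the entropy term, which is minus the temperature times the change in entropy. -4.1 kcal/mol: that is the correction of this step, whose barrier is 84.1 kcal/mol in electronic energy and 80.0 kcal/mol in free energy. -0.2 kcal/mol is the entropy term by itself: translation and nearly all rotation of the single molecule carry through to the saddle point unchanged. Over 36 counted steps of the class: a median correction of -3.1 kcal/mol, -4.4 kcal/mol to -2.2 kcal/mol for four in five; this step's correction lies inside that range. A margin of 1.3 kcal/mol around the electronic barrier less 3.1 kcal/mol took in at least four in five of these steps: keep it for a further step. Checked on this step itself: 81.0 kcal/mol from the rule, 80.0 kcal/mol from the calculation, a distance of 1.0 kcal/mol, inside the margin.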